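Consider the reaction `[H]/[N:5]=[CH:3]\C.C[C:1](=[CH:9]O)[CH3:2]>>C[C:1]([CH:9](O)[CH:3](C)[NH2:5])=[CH2:2]`, in which an imine and an enol with two methyl groups on C1 combine to one molecule. How high is the barrier, and what is the reaction energy? The convention for the answer comes next.

Bond orders (Wiberg, IAO basis) and IAO charges are ours, at B3LYP-D3(BJ)/def2-SVP on the geometries of the RGD1 data set. The saddle point and the energies are that set's own: electronic energies at B3LYP-D3/TZVP in the gas phase, each side as the set optimised it, each molecule on its own. The set assigned the saddle point to this reaction with a trained classifier, and it reports no path followed from it at a DFT level.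

Which bonds change? In the reactants C3 is doubly bonded to N5, C1 is doubly bonded to C9, and H2 stands on the methyl carbon C2. In the product C9 is bonded to C3 and the former H2 stands on N5. So C9-C3 forms, H2-N5 forms and C2-H2 breaks. As drawn, C1-C9 drops to a single bond, C3-N5 drops to a single bond, and C2-C1 rises to a double bond.

What kind of transition state does this give? The reacting atoms C9, C3, N5, H2, C2 and C1 form a ring of six atoms, with the hydrogen held between carbon and nitrogen.

How do the three forming and breaking bonds stand at the saddle point? The optimised structure has lengths of 2.26 Å for C9-C3 and 1.27 Å for H2-N5 and 1.43 Å for C2-H2 at the transition state.

How far has each come? On the new carbon-carbon bond, C9-C3 has made 35% of its change in bond order. On the hydrogen transfer, H2-N5 has made 55% of its change in bond order, and C2-H2 has made 59% of its change in bond order.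

Where does that place the saddle point? In the calculation the saddle point is central, with a synchronicity of 0.85 at the transition state.

How high is the climb? The computed result is a barrier of 28.9 kcal/mol above the separate reactants.

What does the product side give back? The calculation finds a reaction energy of -12.8 kcal/mol.

And the back reaction? It faces a reverse barrier of 41.7 kcal/mol above the product.

The answer: a barrier of 28.9 kcal/mol above the separate reactants at B3LYP-D3/TZVP; a reaction energy of -12.8 kcal/mol at B3LYP-D3/TZVP.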